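We begin at the reactant end of the path, with every bond still as it stands on the left of the board. Let us write the whole step out: `c1ccc([C:8]#[N+:7][CH2-:3])cc1.C[C:5]#[C:9]CC#N>>C[C:5]1=[C:9](CC#N)[C:8](c2ccccc2)=[N:7][CH2:3]1`.

The step drawn here, read from left to right, is a 1,3-dipolar cycloaddition of a nitrile ylide to an alkyne.

Take the left-hand partner on its own, `[CH2-:3][N+:7]#[C:8]c1ccccc1`. A phenyl ring stands on C8, a triple bond joins C8 to N7, and N7 carries the formal positive charge. C3, a methylene end bonded to N7, carries the formal negative charge. The other partner, `C[C:5]#[C:9]CC#N`, has its triple bond between C5 and C9. C5 bears a methyl group, and C9 bears a methylene carrying the cyano group.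

Now we read across the arrow. C8-C9 forms. C3-C5 forms. The drawn product, `C[C:5]1=[C:9](CC#N)[C:8](c2ccccc2)=[N:7][CH2:3]1`, holds a five-membered ring with one nitrogen in it. In that ring C5 and C9 share a double bond, and each keeps its substituent; the C8-N7 triple bond has also dropped to a double bond. The phenyl ring stays on C8. C3 is now a plain methylene between N7 and C5, and neither C3 nor N7 carries a formal charge any more. The cyano group on the side chain comes through as drawn on the left.

We fix our terms on the board next, so that everyone reads the path the same way.

The level is B3LYP-D3(BJ)/def2-SVP in the gas phase, the energies are given in electronic energy and a barrier is counted from the complex of the two partners, unless something else is named.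

Bond orders are Wiberg bond orders in the IAO basis.

We put a finger on C9 and C5, the atoms of the alkyne, and look at their distances to C8 and C3: 2% of the way along the stretch of the path in which the bonds change, the electronic energy at B3LYP-D3(BJ)/def2-SVP in the gas phase lies 8.9 kcal/mol above the complex of the two partners; C8-C9 measures 2.68 Å (bond order 0.06), C3-C5 measures 2.81 Å (0.06).

Where does the transition state lie on this stretch? 27% of the stretch of the path in which the bonds change lies before the transition state.

How high is that saddle point? The calculation gives a 12.9 kcal/mol barrier in electronic energy above the complex of the two partners at B3LYP-D3(BJ)/def2-SVP in the gas phase. Right beside it we write a 14.4 kcal/mol barrier in electronic energy above the complex of the two partners at ωB97M-V/def2-TZVP//B3LYP-D3(BJ)/def2-SVP in the gas phase.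

How far have the two forming bonds come in bond order at that saddle point? At the transition state the two forming bonds stand, on average, at 20% of their change in bond order; under 40% counts as early and over 60% as late, so it is early; the per cent of the stretch measures something else, the place on the way. The path has a single stage.

We turn once more to C8-C9 and C3-C5, the two new links of the ring: 97% of the way along the stretch of the path in which the bonds change, the electronic energy at B3LYP-D3(BJ)/def2-SVP in the gas phase lies 59.6 kcal/mol below the complex of the two partners; C8-C9 measures 1.70 Å (bond order 0.96), C3-C5 measures 1.54 Å (0.99).

The path goes on beyond the point at 97% of that stretch: the energy there is still 24.7 kcal/mol above the minimum at the product end of the path.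

We close the board with a -84.3 kcal/mol reaction energy in electronic energy between the minima at the two ends of the path at B3LYP-D3(BJ)/def2-SVP in the gas phase.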